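`COC(=O)C[c:1]1[n:3][n:9][cH:2][n:10][n:4]1.CO[C:7]#[CH:8]>>COC(=O)C[C@@:1]12[N:3]=[N:9][C@@H:2]([N:10]=[N:4]1)[CH:8]=[C:7]2OC`

`COC(=O)C[c:1]1[n:3][n:9][cH:2][n:10][n:4]1.[CH:7]#[CH:8]>>COC(=O)C[C@@:1]12[N:3]=[N:9][C@@H:2]([N:10]=[N:4]1)[CH:8]=[CH:7]2`

The pair shown is made of two reactions of a single class: each time, from left to right as drawn, a Diels-Alder reaction of an azine with an alkyne.

Both reactions start from the same ring on the left-hand side: six atoms, four nitrogens and two carbons, running C1, N3, N9, C2, N10, N4 and back to C1. A methylene bearing the methyl ester group sits on C1, and a hydrogen sits on C2. Beside this ring stands an alkyne, its triple bond between C7 and C8.

On the right-hand side of each reaction stands one molecule, a bridged bicycle. C1 and C2 are its bridgeheads, joined by three bridges of two atoms each: N3 and N9, N4 and N10, C7 and C8. Two new carbon-carbon bonds appear there: C1-C7 forms and C2-C8 forms. Every link of the old ring is still present, and what is gone is multiple-bond character. C7-C8 drops to a double bond. N3-N9 and N4-N10 each rise to a double bond, while C1-N3, C1-N4, N9-C2 and N10-C2 each drop to a single bond.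

The one group that changes sits on C7, an atom whose bonds change. In the methoxy member, the oxygen of the methoxy group is bonded directly to C7 on both sides. On the left, C7 is one end of the triple bond; on the right, it is one end of the double bond and has C1 as a new neighbour. In the hydrogen member, a hydrogen holds that same place on C7.

Reaction energies are ranked with their signs, the more negative being the lower, and not ranked at 1.0 kcal/mol or less apart; reactants and products keep the structures optimised at B3LYP-D3(BJ)/def2-SVP, where their harmonic frequencies are computed as well; for both members the reaction energy is taken between the separate, relaxed molecules of the two sides, right-hand side less left-hand side; the four reaction energies are computed at B3LYP-D3(BJ)/def2-SVP for the gas phase; free energy is meant at 298.15 K, with each molecule as an ideal gas at 1 atm; two molecules end as one in both reactions: translation and rotation are given up for vibration, a loss of entropy that the free energy counts and the electronic energy does not.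

Taken in electronic energy, the reaction energy is -49.1 kcal/mol in the methoxy member's case and -43.2 kcal/mol in the hydrogen member's; the methoxy member's reaction energy is the lower of the two, by 5.9 kcal/mol.

The methoxy member's reaction energy in free energy amounts to -30.7 kcal/mol, the hydrogen member's to -27.2 kcal/mol, so that the methoxy member lies 3.5 kcal/mol lower.

The difference, the hydrogen member's reaction energy less the methoxy member's, is itself a reaction energy: that of a formal exchange, the hydrogen member's reaction run forwards and the methoxy member's run backwards.

Between electronic energy and free energy the shifts in reaction energy are +18.4 kcal/mol for the methoxy member, +16.0 kcal/mol for the hydrogen member: the difference goes from +5.9 kcal/mol to +3.5 kcal/mol, a change of 2.4 kcal/mol.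

Within the class (100 counted pairs from 84 reactions), a reaction energy shifts by 16.9 kcal/mol in the median, a difference by 1.0 kcal/mol (sizes only); eight in ten differences change by 1.6 kcal/mol at most; 82 pairs can be ranked in electronic energy, and in free energy the ranking is unchanged in 77, reversed in none and lost, as too close, in 5; this pair is one of the pairs counted for the class.

Looking ahead to the next pair of this class, take the difference in free energy to be its value in electronic energy: within 1.6 kcal/mol of that value eight times out of ten; of the 82 ranked pairs the ranking survives in 77; one reaction energy alone shifts by 16.9 kcal/mol in the median, at least double the 1.0 kcal/mol of a difference; the 1.6 kcal/mol reflects how the differences scatter, not how accurate the harmonic treatment is.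

This pair: a change of 2.4 kcal/mol in the difference, outside the 1.6 kcal/mol that covers eight pairs in ten; in electronic energy as in free energy, the lower reaction energy belongs to the methoxy member.

How often such an estimate holds was counted on some computed cases of the class; for further cases it may hold less often.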